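Question: which bonds change in the step `C[C:2](=O)[CH2:1][CH:8](ON)[NH2:5]>>C[C:2](=O)[NH2:5].NO[CH:8]=[CH2:1]`, and what correction does its barrier carry, with what margin for a further step of its class?

Sorted by what happens to the bonds, this step stands with steps that start from one molecule, from two public data sets, recomputed at one level, in which likewise a carbon-nitrogen bond forms, a carbon-carbon bond breaks, a carbon-nitrogen bond breaks and a carbon-carbon single bond becomes a double bond. The sorting looks at the changing bonds and at which of them share an atom, at nothing beyond in the molecule; the members hold up to 10 non-hydrogen atoms.

The reactant is one open-chain molecule. C2 is the carbonyl carbon of a ketone and carries a methyl group and a doubly bonded oxygen. C1 is the methylene carbon between C2 and C8, with two hydrogens. C8 carries one hydrogen and two groups on the same carbon: the amino group, whose nitrogen is N5, and an aminooxy group, bound to C8 through its oxygen. Four bonds change in the one step. C2-N5 forms between the amino nitrogen and the carbonyl carbon, C2-C1 breaks, N5-C8 breaks, and C8-C1 rises to a double bond. At the saddle point C2, C1, C8 and N5 form a ring of four atoms. The products are two molecules: acetamide, in which C2 now bears N5 beside its methyl group and oxygen, and an alkene, in which C1 is a terminal methylene carbon and C8 bears the aminooxy group.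

The two barriers told here count from the minimum at the reactant end of the path; in this class one molecule passes through the saddle point; all at B3LYP-D3(BJ)/def2-SVP in the gas phase, the geometries and harmonic frequencies too. To the electronic barrier is added the change in zero-point energy, the energy that a molecule's vibrations keep even at absolute zero. The electronic barrier of this step, 62.0 kcal/mol, becomes 59.7 kcal/mol with zero-point energy: the correction amounts to -2.3 kcal/mol. Among 387 steps of this class the correction runs from -3.4 kcal/mol to -1.6 kcal/mol in four cases of five, with -2.6 kcal/mol as its median; the step told here lies inside that range. Taking 2.6 kcal/mol off the electronic barrier of each of these steps gave the one with zero-point energy to within 1.0 kcal/mol in at least four cases in five: the margin to keep. Checked on this step itself: 59.4 kcal/mol from the rule, 59.7 kcal/mol from the calculation, a distance of 0.3 kcal/mol, inside the margin.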